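We begin with what sits on the reacting atoms in `c1ccc([N+:7](=[CH2:1])[O-:9])cc1.C[C:8](C=O)=[CH2:3]>>C[C@:8]1(C=O)[O:9][N:7](c2ccccc2)[CH2:1][CH2:3]1`. C1 is a methylene end, doubly bonded to N7. N7 carries the phenyl ring and a formal positive charge, and O9 on N7 carries a formal negative charge. On the other side, C3 is also a methylene end, doubly bonded to C8, and C8 bears a methyl group and the formyl group. As drawn, from left to right, this step is a 1,3-dipolar cycloaddition of a nitrone to an alkene. Partner A is `[CH2:1]=[N+:7]([O-:9])c1ccccc1`, which bears C1, N7 and O9, and partner B is `[CH2:3]=[C:8](C)C=O`, which bears C3 and C8.

The new bonds are C1-C3 and O9-C8. C1-N7 drops to a single bond, and so does C3-C8. The product ring has five atoms. Do the two new bonds develop in step? Which partner hands charge to the other, what does it cost to bend each one into shape, and how high is the climb?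

Let us take the geometry of the saddle point. The optimised structure has C1-C3 at 2.14 Å and O9-C8 at 2.42 Å at the transition state. The product end of the path has a C1-C3 distance of 1.54 Å at the product end of the path and an O9-C8 distance of 1.46 Å.

How far has each bond come? The bond orders are of Wiberg's kind, in the IAO basis and the charges are IAO charges, at B3LYP-D3(BJ)/def2-SVP. At the saddle point the calculation finds a C1-C3 bond order of 0.39 at the transition state and an O9-C8 bond order of 0.16. The two drawn double bonds stand at a C1-N7 bond order of 1.35 and a C3-C8 bond order of 1.51. C1-C3 has covered 39% of the way to its product bond order, and O9-C8 has covered 18% of the way to its product bond order. As for the sequence, along the path C1-C3 changes before O9-C8.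

Where does this point lie between the two ends? The two forming bonds have made 28% of their change in bond order on average at the transition state, and the transition state is early. What form does the passage take? The path runs in one stage.

Which partner gives electrons? Partner A has given up 0.06 e of charge at the transition state, and partner B has taken up 0.06 e of charge at the transition state.

Now we turn to energies, and unless the sentence names something else, read every energy as free energy (low modes after Grimme, 1 atm) at ωB97M-V/def2-TZVP on geometries from B3LYP-D3(BJ)/def2-SVP in the gas phase and every barrier as measured from the separated molecules. Among the orbitals, the gap from the HOMO of partner A to the LUMO of partner B at B3LYP-D3(BJ)/def2-SVP, 4.3 eV, is smaller than the gap from the HOMO of partner B to the LUMO of partner A at B3LYP-D3(BJ)/def2-SVP, 5.5 eV. What does the bending cost? The electronic distortion energy of partner A at B3LYP-D3(BJ)/def2-SVP in the gas phase, 8.3 kcal/mol, and that of partner B, 8.6 kcal/mol, are about the same. Set against this cost, the calculation has an electronic interaction energy of -18.5 kcal/mol between the two distorted partners at the transition state at B3LYP-D3(BJ)/def2-SVP in the gas phase.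

How high is the climb? The computed answer is a 20.8 kcal/mol barrier at ωB97M-V/def2-TZVP//B3LYP-D3(BJ)/def2-SVP in the gas phase, in free energy (low modes after Grimme, 1 atm), above the separated molecules. Where does the step end? The path closes with a -18.1 kcal/mol reaction energy at ωB97M-V/def2-TZVP//B3LYP-D3(BJ)/def2-SVP in the gas phase, in free energy (low modes after Grimme, 1 atm), between the separate, relaxed molecules of the two sides.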